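Bonds first, and I read them off `C[C:2](=[CH2:9])[C-:5](C#N)[N+:7](C)=[CH2:3]>>C[C:2]1=[C:5](C#N)[N:7](C)[CH2:3][CH2:9]1`. C3-C9 forms. That new bond joins the two methylene ends. N7-C3 drops to a single bond. C2-C9 drops to a single bond. C5-C2 rises to a double bond. Now the atoms around them. C5 bears the cyano group and a formal minus charge. N7 bears a methyl group and a formal plus charge. C2 bears the other methyl group. In the product, these formal charges are gone. The product ring holds five atoms: C2, C5, N7, C3 and C9. That settles the bookkeeping.

As drawn, from left to right, this step is a 1,5-electrocyclisation of a C-vinyl azomethine ylide.

The saddle point and the minima on both sides were optimised at B3LYP-D3(BJ)/def2-SVP. Every other level here is a single point on those structures. Two questions are open for me. How high is the barrier? How far does that number differ from level to level? I fix the convention now. The level is B3LYP-D3(BJ)/def2-SVP in the gas phase, the energies are given in electronic energy and a barrier is counted from the reactant at its lowest located minimum, unless something else is named.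

I take the shifts one level at a time. I begin with the level that shares its basis set with the geometry's own. From B3LYP-D3(BJ)/def2-SVP to PBE0-D3(BJ)/def2-SVP//B3LYP-D3(BJ)/def2-SVP the barrier, counted from the reactant at its lowest located minimum, falls by 1.1 kcal/mol; both barriers are in electronic energy in the gas phase. Two levels with one common basis set come next. From B3LYP-D3(BJ)/def2-SVP to M06-2X/6-311+G(d,p)//B3LYP-D3(BJ)/def2-SVP the barrier, counted from the reactant at its lowest located minimum, moves by 0.8 kcal/mol: the two values count as about the same; both barriers are in electronic energy in the gas phase. From B3LYP-D3(BJ)/def2-SVP to ωB97X-D/6-311+G(d,p)//B3LYP-D3(BJ)/def2-SVP the barrier, counted from the reactant at its lowest located minimum, moves by 0.0 kcal/mol: the two values count as about the same; both barriers are in electronic energy in the gas phase. One level remains. From B3LYP-D3(BJ)/def2-SVP to ωB97M-V/def2-TZVP//B3LYP-D3(BJ)/def2-SVP the barrier, counted from the reactant at its lowest located minimum, moves by 0.0 kcal/mol: the two values count as about the same; both barriers are in electronic energy in the gas phase.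

Now the barriers themselves, in the same order. My starting value is a barrier of 12.4 kcal/mol at B3LYP-D3(BJ)/def2-SVP in the gas phase, in electronic energy, above the reactant at its lowest located minimum. I write down a barrier of 11.3 kcal/mol at PBE0-D3(BJ)/def2-SVP//B3LYP-D3(BJ)/def2-SVP in the gas phase, in electronic energy, above the reactant at its lowest located minimum. Beside it I put a barrier of 13.2 kcal/mol at M06-2X/6-311+G(d,p)//B3LYP-D3(BJ)/def2-SVP in the gas phase, in electronic energy, above the reactant at its lowest located minimum. The next entry is a barrier of 12.4 kcal/mol at ωB97X-D/6-311+G(d,p)//B3LYP-D3(BJ)/def2-SVP in the gas phase, in electronic energy, above the reactant at its lowest located minimum. I close the row with a barrier of 12.4 kcal/mol at ωB97M-V/def2-TZVP//B3LYP-D3(BJ)/def2-SVP in the gas phase, in electronic energy, above the reactant at its lowest located minimum.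

Where does the product lie against the reactant? I keep the same order of levels. The calculation gives a -36.3 kcal/mol reaction energy at B3LYP-D3(BJ)/def2-SVP in the gas phase, in electronic energy, between the reactant and the product, each at its lowest located minimum. I note a -42.1 kcal/mol reaction energy at PBE0-D3(BJ)/def2-SVP//B3LYP-D3(BJ)/def2-SVP in the gas phase, in electronic energy, between the reactant and the product, each at its lowest located minimum. Next comes a -39.0 kcal/mol reaction energy at M06-2X/6-311+G(d,p)//B3LYP-D3(BJ)/def2-SVP in the gas phase, in electronic energy, between the reactant and the product, each at its lowest located minimum. Then I have a -42.1 kcal/mol reaction energy at ωB97X-D/6-311+G(d,p)//B3LYP-D3(BJ)/def2-SVP in the gas phase, in electronic energy, between the reactant and the product, each at its lowest located minimum. The row ends with a -41.7 kcal/mol reaction energy at ωB97M-V/def2-TZVP//B3LYP-D3(BJ)/def2-SVP in the gas phase, in electronic energy, between the reactant and the product, each at its lowest located minimum.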